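I read the drawn structures first. In `C=[N:1][C:9](=O)C(C)(C)O` the nitrogen N1 carries a methylene group through a double bond on one side and the carbonyl carbon C9 on the other. C9 holds its oxygen and a carbon that bears two methyl groups and a hydroxyl group. The partner is `[H][H]`, just Ha and Hb.

Now the products. `C=[NH:1]` has N1 bonded to Hb. `CC(C)(O)[CH:9]=O` has C9 bonded to Ha. I write the bookkeeping down. C9-Ha forms. N1-Hb forms. Ha-Hb breaks. C9-N1 breaks. The four reacting atoms make a ring of four at the transition state. I commit to that picture.

My questions follow. How long is each of the four bonds at the saddle point? Which of them have come furthest in bond order? Does the picture sit nearer the reactants or the products? How high is the barrier?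

The RGD1 data set gives the saddle point and the energies: electronic energies at B3LYP-D3/TZVP in the gas phase, each side as the set optimised it, each molecule on its own. Ours, on the set's geometries, are the bond orders (Wiberg, IAO basis) and the IAO charges, at B3LYP-D3(BJ)/def2-SVP. The set assigned the saddle point to this reaction with a trained classifier, and it reports no path followed from it at a DFT level.

I take the geometry. The optimised saddle point has 1.75 Å for C9-Ha and 1.16 Å for N1-Hb and 1.18 Å for Ha-Hb and 1.51 Å for C9-N1 at the transition state.

Lengths alone leave the shares open, and I turn to bond orders. For the nitrogen side of the ring, N1-Hb has made 63% of its change in bond order. For the dihydrogen bond, Ha-Hb has made 73% of its change in bond order. Now the carbon side: C9-Ha has made 28% of its change in bond order, and C9-N1 has made 24% of its change in bond order.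

I compare across the ring. At the transition state, C9-Ha is less advanced than N1-Hb. Ha-Hb is further along than C9-N1 at the transition state. And the two bonds at C9: C9-Ha and C9-N1 are about equally far along at the transition state.

How even is the whole ring? The bond orders yield a synchronicity of 0.70 at the transition state. Where does the picture stand overall? On average the four forming and breaking bonds stand at 47% of their change in bond order at the transition state, and the saddle point is central.

Only now the energies. The calculation finds a 54.0 kcal/mol barrier above the separate reactants. Next comes a -3.9 kcal/mol reaction energy. The way back then faces a 57.9 kcal/mol reverse barrier above the separate products.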